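I start with what is drawn. The nitrile oxide `CC(=O)[C:2]#[N+:9][O-:7]` carries an acetyl group on C2, next comes N9, and O7 is the terminal atom with the formal negative charge. The alkene `CN(C)/[CH:8]=[CH:5]/C#N` has a dimethylamino group on C8 and a cyano group on C5. In the product `CC(=O)[C:2]1=[N:9][O:7][C@@H:8](N(C)C)[C@@H:5]1C#N` a five-membered ring is closed. C2-C5 forms and O7-C8 forms. C5-C8 drops to a single bond, and C2-N9 drops from a triple to a double bond.

What would one expect from these structures alone? The forecaster reasoned that the amino group pushes electron density through the double bond onto C5. It reasoned that C2, helped by the acetyl group, would be the electrophilic end. The forecaster concluded that such a matched pairing should bring the barrier below that of an unpolarized cycloaddition. For the reaction energy, the forecaster argued that turning two pi bonds into two sigma bonds should release much energy. It thought that the lost conjugation between the amino and cyano groups would give some of this back.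

Now I need an energy, and I fix the convention: unless something else is named, an energy here is an electronic energy at ωB97M-V/def2-TZVP on geometries from B3LYP-D3(BJ)/def2-SVP in the gas phase, and a barrier is counted from the separated molecules. For this saddle point I get a 6.4 kcal/mol barrier in electronic energy above the separated molecules at ωB97M-V/def2-TZVP//B3LYP-D3(BJ)/def2-SVP in the gas phase. The blind forecast of 8.0 kcal/mol for the barrier in electronic energy above the separated molecules at ωB97M-V/def2-TZVP//B3LYP-D3(BJ)/def2-SVP in the gas phase came out 1.6 kcal/mol too high, which counts as a hit. Between the two sides stands a -44.9 kcal/mol reaction energy in electronic energy between the separate, relaxed molecules of the two sides at ωB97M-V/def2-TZVP//B3LYP-D3(BJ)/def2-SVP in the gas phase. On that quantity, the blind forecast of -42.0 kcal/mol for the reaction energy in electronic energy between the separate, relaxed molecules of the two sides at ωB97M-V/def2-TZVP//B3LYP-D3(BJ)/def2-SVP in the gas phase came out 2.9 kcal/mol too high.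

Next I change the kind of energy, step by step. Zero-point energy comes in: going from electronic energy to electronic energy with zero-point energy at B3LYP-D3(BJ)/def2-SVP in the gas phase moves the barrier, counted from the separated molecules, by 0.6 kcal/mol, which counts as about the same. With enthalpy, going from electronic energy to enthalpy at B3LYP-D3(BJ)/def2-SVP in the gas phase moves the barrier, counted from the separated molecules, by 0.3 kcal/mol, which counts as about the same. Then free energy: going from electronic energy to free energy (harmonic, 1 atm) at B3LYP-D3(BJ)/def2-SVP in the gas phase raises the barrier, counted from the separated molecules, by 13.3 kcal/mol. That makes a 19.7 kcal/mol barrier in free energy (harmonic, 1 atm) above the separated molecules at ωB97M-V/def2-TZVP//B3LYP-D3(BJ)/def2-SVP in the gas phase. The treatment after Grimme lets each vibration's entropy lie between that of a harmonic oscillator and that of a free rotor, the softer the vibration the closer to the rotor, while zero-point energy and enthalpy stay harmonic. With it I have a 20.5 kcal/mol barrier in free energy (low modes after Grimme, 1 atm) above the separated molecules at ωB97M-V/def2-TZVP//B3LYP-D3(BJ)/def2-SVP in the gas phase. I change the standard state and find a 17.8 kcal/mol barrier in free energy (harmonic, 1 M) above the separated molecules at ωB97M-V/def2-TZVP//B3LYP-D3(BJ)/def2-SVP in the gas phase. Both changes at once leave an 18.6 kcal/mol barrier in free energy (low modes after Grimme, 1 M) above the separated molecules at ωB97M-V/def2-TZVP//B3LYP-D3(BJ)/def2-SVP in the gas phase.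

Finally I keep the geometries and change the level: the barrier in electronic energy above the separated molecules in the gas phase, always with the saddle point and the minima on both sides as optimised at B3LYP-D3(BJ)/def2-SVP, comes to 1.6 kcal/mol at B3LYP-D3(BJ)/def2-SVP, 8.1 kcal/mol at M06-2X/def2-TZVP, 2.6 kcal/mol at PBE0-D3(BJ)/def2-SVP, 6.2 kcal/mol at ωB97X-D/6-311+G(d,p) and 6.4 kcal/mol at ωB97M-V/def2-TZVP.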